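Start with what the forecaster could see, and what it could not. It had the structures, the bonds that change, the level and the medium. It had none of the computed numbers. Here is the drawing you now share with it: `C/[N+:5]([CH2-:1])=[CH:3]/C.CCO[C:6]#[CH:2]>>CCO[C:6]1=[CH:2][C@@H:3](C)[N:5](C)[CH2:1]1`. The step drawn here, read from left to right, is a 1,3-dipolar cycloaddition of an azomethine ylide to an alkyne. Partner A is `[CH2-:1]/[N+:5](C)=[CH:3]\C`, which bears C1, C3 and N5, and partner B is `[CH:2]#[C:6]OCC`, which bears C2 and C6.

Read the labels with care. C1 is a methylene end with the negative formal charge, N5 carries the positive formal charge and a methyl group, and C3 bears another methyl group. C6 bears the ethoxy group, and C2 is the terminal carbon of the triple bond. C3-C2 and C1-C6 are the two bonds that form, and a ring of five atoms closes.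

What would you reason from that? The forecaster reasoned that the unsubstituted C1 would be the more nucleophilic end of partner A. C3 was thought to be less available because of its methyl group. The forecaster argued that the ether oxygen would push electron density onto C2 and leave C6 relatively poor in electrons. It concluded that C1 should pair with C6 and that this bond should be the shorter one at the transition state. C3-C2 was expected to stay longer. The forecaster expected the bending of the linear alkyne and the loss of delocalization in the ylide to cost energy and so to give a real barrier. It reasoned that a strongly exothermic step should have an early transition state with both forming bonds still long.

Now to the calculation. For the energies, what follows is electronic energy at M06-2X/def2-TZVP on geometries from B3LYP-D3(BJ)/def2-SVP in the gas phase, with each barrier counted from the separated molecules, wherever nothing else is named. How many stages are there? The path has a single stage. For the overall step the calculation gives a -90.4 kcal/mol reaction energy between the separate, relaxed molecules of the two sides, in electronic energy at M06-2X/def2-TZVP//B3LYP-D3(BJ)/def2-SVP in the gas phase.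

How high is the climb? The saddle point stands at a barrier of 4.9 kcal/mol above the complex of the two partners, in electronic energy at M06-2X/def2-TZVP//B3LYP-D3(BJ)/def2-SVP in the gas phase. Counted the other way, the figure is a barrier of 1.5 kcal/mol above the separated molecules, in electronic energy at M06-2X/def2-TZVP//B3LYP-D3(BJ)/def2-SVP in the gas phase. The blind forecast of 12.0 kcal/mol for the barrier in electronic energy above the separated molecules at M06-2X/def2-TZVP//B3LYP-D3(BJ)/def2-SVP in the gas phase lies 10.5 kcal/mol over the calculated value.

What goes into that climb? The electronic distortion energy of partner B at B3LYP-D3(BJ)/def2-SVP in the gas phase, 7.0 kcal/mol, is larger than that of partner A, 4.3 kcal/mol. Between them the bent partners have an electronic interaction energy of -12.3 kcal/mol between the two distorted partners at the transition state at B3LYP-D3(BJ)/def2-SVP in the gas phase.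

Now the geometry of the saddle point. The optimised structure has a C1-C6 distance of 2.38 Å at the transition state. The forecast of 2.20 Å for C1-C6 is 0.18 Å shorter than the calculated value. Turn to the other forming bond, which shows a C3-C2 distance of 2.74 Å. The forecast of 2.45 Å for C3-C2 is 0.29 Å shorter than the calculated value. For scale, the path ends with a C1-C6 distance of 1.50 Å at the product end of the path and a C3-C2 distance of 1.51 Å.

Next, the electrons. The bond orders are of Wiberg's kind, in the IAO basis and the charges are IAO charges, at B3LYP-D3(BJ)/def2-SVP. How much charge has moved at the saddle point? Partner A has given up 0.17 e of charge at the transition state, and partner B has taken up 0.17 e of charge at the transition state.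

What of the bonds themselves? The two forming bonds stand at a C3-C2 bond order of 0.16 at the transition state and a C1-C6 bond order of 0.21. Inside the partners you find a C3-N5 bond order of 1.37, a C1-N5 bond order of 1.31 and a C2-C6 bond order of 2.55.

How far along the way are the new bonds? C3-C2 has covered 14% of the way to its product bond order, and C1-C6 has covered 20% of the way to its product bond order. On average the two forming bonds stand at 17% of their change in bond order, with a synchronicity of 0.83 at the transition state. The blind forecast that the transition state would be early holds: the transition state is early.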